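The forecaster could see the two reactants, `N[C:1](O)=[O:6]` and `[H]/N=[C:5](\C)[NH2:2]`, the single product `[H]/N=[C:5](\C)[O:6][C:1](N)(O)[NH2:2]`, the list of bonds that change, and the level and medium of the calculation. What it had no sight of was any geometry, any energy, any bond order or charge. The drawn structures fix the bookkeeping. N2-C1 forms and C5-O6 forms, while C5-N2 breaks. The four labelled atoms C1, O6, C5 and N2 make up a ring of four atoms at the transition state, and the amino group at N2 keeps both of its hydrogens on the two sides of the equation.

From these drawings the forecaster reasoned toward a barrier in two strands. It reasoned that both reactants would be stabilised by delocalisation of neighbouring lone pairs, and that the product would give this up at a carbon made tetrahedral and at an amidine carbon now carrying oxygen in place of nitrogen. The forecaster concluded that the step should cost energy. It argued further that a cyclic exchange among four atoms would suffer from tight angles and from poor orbital alignment. In the forecaster's view the two strands should add to a barrier beyond that of ordinary carbonyl additions. The forecaster inferred that a step costing energy should have a late transition state, with the two new bonds expected to be developed yet still stretched beyond ordinary single bonds. It guessed that C5-O6 would be the more stretched of the two new bonds.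

Geometry comes before energy. At the saddle point the calculation gives lengths of 1.57 Å for N2-C1 and 1.66 Å for C5-O6 and 1.70 Å for C5-N2 at the transition state. For what stands behind these distances a convention is needed: the bond orders are of Wiberg's kind, in the IAO basis and the charges are IAO charges, at B3LYP-D3(BJ)/def2-SVP on the data set's geometries. On that footing the calculation gives an N2-C1 bond order of 0.77 at the transition state, a C5-O6 bond order of 0.60 and a C5-N2 bond order of 0.64. For the fourth bond of the ring the calculation gives a C1-O6 bond order of 1.04. On how far each of the two new bonds has come: N2-C1 has made 78% of its change in bond order, and C5-O6 has made 55% of its change in bond order. For the bond that breaks, C5-N2 has made 46% of its change in bond order. Over the set, the three forming and breaking bonds have made 60% of their change in bond order on average. The charges on the ring atoms alternate in sign: the calculation gives a charge of 0.59 e on C1, a charge of -0.53 e on O6 and a charge of 0.38 e on C5, followed by a charge of -0.36 e on N2.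

The question of height remains, and it needs its own convention: barriers are counted from the separate reactants, each as the data set optimised it on its own; unless something else is named they are given in electronic energy, in the gas phase, at B3LYP-D3/TZVP. The energies are the RGD1 data set's own, at B3LYP-D3/TZVP; the set assigned the saddle point to this reaction with a trained classifier and reports no path followed from it at a DFT level; bond orders and charges are ours, at B3LYP-D3(BJ)/def2-SVP on the data set's geometries. For the forward direction the calculation gives a 52.5 kcal/mol barrier in electronic energy at B3LYP-D3/TZVP in the gas phase (above the separate reactants, each as the data set optimised it on its own). Between the two sides it gives a reaction energy of 8.8 kcal/mol in electronic energy at B3LYP-D3/TZVP in the gas phase (between the molecules of the two sides, each as the data set optimised it on its own). For the back reaction it gives a 43.7 kcal/mol reverse barrier in electronic energy at B3LYP-D3/TZVP in the gas phase (above the product as the data set optimised it on its own).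

The verdicts can now be taken item by item. On the height: the blind forecast of 48.0 kcal/mol for the barrier in electronic energy at B3LYP-D3/TZVP in the gas phase (above the separate reactants, each as the data set optimised it on its own) came out 4.5 kcal/mol too low. On the character of the saddle point: the blind forecast that the transition state would be late does not hold: the saddle point is central. On the new bond to nitrogen: the blind forecast of 1.70 Å for N2-C1 at the transition state came out 0.13 Å too long, which counts as a hit. On the new bond to oxygen: the forecast of 1.80 Å for C5-O6 came out 0.14 Å too long, which counts as a hit.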